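How high is the climb when this sulfenate rearranges, and what does its transition state look like?

Let us take it slowly, and begin with what the forecaster could see, and what not. The forecaster saw the structures, the bonds that change, the level and the medium, and it saw no number of the calculation. The step as drawn is `C[S:6][O:1][C:5]1([C:7]#[C:2]c2c(F)c(F)c(F)c(F)c2F)CCC1>>C[S@@:6](=[O:1])[C:2](c1c(F)c(F)c(F)c(F)c1F)=[C:7]=[C:5]1CCC1`. The step drawn here, read from left to right, is a [2,3]-sigmatropic rearrangement of a propargylic sulfenate to an allenyl sulfoxide.

Read the left side atom by atom. S6 carries a methyl group and is bonded to O1, and O1 is bonded to C5. C5 belongs to a four-membered ring and also bears C7, which is triple-bonded to C2. C2 carries the pentafluorophenyl group. On the right side, S6 is bonded to C2 and keeps O1 through a double bond, while C2, C7 and C5 form a chain of two double bonds that reaches the same four-membered ring. So C2-S6 forms and C5-O1 breaks. C7-C5 rises to a double bond, O1-S6 rises to a double bond, and C2-C7 is drawn triple on the left and double on the right.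

The forecaster pictured S6 reaching across a ring of five atoms to C2 in a single shift. It reasoned that the fully substituted ring carbon C5 would stabilise positive character as C5-O1 stretched. It argued that the pentafluorophenyl group would pull electron density from the alkyne and make C2 a welcoming end for the sulfur, but here it mistook the polarity, since an acceptor on C2 makes the far carbon, C7, the more electrophilic end. The forecaster concluded that the barrier should sit somewhat below that of an unactivated propargylic case. The forecaster expected the step to run downhill. It reasoned that bond making at sulfur would be a soft and long-range interaction. The forecaster concluded that the transition state should therefore be early rather than central. It judged that C5-O1 would be noticeably stretched and still unbroken at that point. It expected C2-S6 to be still long there, some way from its final length.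

Now we can turn to the calculation. Here the level is ωB97M-V/def2-TZVP//B3LYP-D3(BJ)/def2-SVP in the gas phase, energies are told in free energy (low modes after Grimme, 1 M) and a barrier is measured from the minimum at the reactant end of the path, save where something else is named. For the overall balance of the step, the calculation gives a reaction energy of 5.1 kcal/mol at ωB97M-V/def2-TZVP//B3LYP-D3(BJ)/def2-SVP in the gas phase, in free energy (low modes after Grimme, 1 M), between the minima at the two ends of the path. At this level and between these minima the step runs uphill, so the forecast that it would run downhill does not hold. The climb to the saddle point comes out as a barrier of 24.5 kcal/mol at ωB97M-V/def2-TZVP//B3LYP-D3(BJ)/def2-SVP in the gas phase, in free energy (low modes after Grimme, 1 M), above the minimum at the reactant end of the path. The blind forecast of 18.0 kcal/mol for the barrier in free energy (low modes after Grimme, 1 M) above the minimum at the reactant end of the path at ωB97M-V/def2-TZVP//B3LYP-D3(BJ)/def2-SVP in the gas phase turned out 6.5 kcal/mol too low.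

Next comes the geometry, beginning with the bond that breaks. It starts out with a C5-O1 distance of 1.42 Å at the reactant end of the path. The optimised saddle point then has a C5-O1 distance of 1.88 Å at the transition state. The forecast of 1.95 Å for C5-O1 turned out 0.07 Å too long, which counts as a hit.

On the sulfur side, the same structure has a C2-S6 distance of 2.30 Å. The forecast of 2.45 Å for C2-S6 turned out 0.15 Å too long, which counts as a hit. The product holds a C2-S6 distance of 1.91 Å at the product end of the path.

Lengths are one view of the saddle point, and bond orders are another. The charges are IAO charges and the bond orders are of Wiberg's kind, in the IAO basis, at B3LYP-D3(BJ)/def2-SVP. The two bonds that form and break stand at a bond order of 0.40 for C2-S6 at the transition state and a bond order of 0.46 for C5-O1. The remaining links of the ring carry a bond order of 1.37 for C7-C5, a bond order of 1.11 for O1-S6 and a bond order of 2.21 for C2-C7.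

The oxygen and the sulfur can also be followed through their charges. The reactant end has O1 with a charge of -0.49 e at the reactant end of the path and S6 with a charge of 0.32 e. The saddle point has O1 with a charge of -0.67 e at the transition state and S6 with a charge of 0.71 e.

Last, let us follow the path as a whole. Along the path the bonds change in one stage, and along the path C2-S6 and C5-O1 change together. C2-S6 has made 54% of its change in bond order at the transition state, and C5-O1 has made 53% of its change in bond order. On average the two forming and breaking bonds stand at 53% of their change in bond order, with a synchronicity of 0.99 at the transition state. On the look of the saddle point, the blind forecast that the transition state would be early does not hold: this is a central transition state. By experiment this kind of rearrangement runs downhill, even where a calculation makes it uphill: in solution, propargylic sulfenates as a rule turn wholly into the allenyl sulfoxides.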